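`CS(=O)(=O)[N:5]=[N+:2]=[N-:3].CCO[C:6]#[CH:9]`

Two bonds have to be made, N5-C6 and N3-C9, and the drawing marks none for outright breaking. Nothing here is taken on trust. The reaction as drawn: `CS(=O)(=O)[N:5]=[N+:2]=[N-:3].CCO[C:6]#[CH:9]>>CCO[c:6]1[n:5](S(C)(=O)=O)[n:2][n:3][cH:9]1`. As drawn, from left to right, this step is a 1,3-dipolar cycloaddition of an azide to an alkyne.

Read the labels with care. N5 is the azide nitrogen that carries the methylsulfonyl group, N2 is the central nitrogen with the formal positive charge, and N3 is the terminal nitrogen with the formal negative charge. C6 is the alkyne carbon that carries the ethoxy group, and C9 is the alkyne carbon that carries the hydrogen. One new bond joins the sulfonyl-bearing nitrogen to the ethoxy-bearing carbon, the other joins the terminal nitrogen to the carbon with the hydrogen. The product is drawn with a five-membered ring, and the methylsulfonyl group stays on N5. C6-C9 is drawn triple in the alkyne and stands inside that ring in the product.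

The drawing leaves open where the transition state lies, how high it stands and in what order the two new bonds change. For what comes, by bond order is meant the Wiberg bond order in the IAO basis, by charge the IAO charge.

Where does the transition state lie? The transition state lies at 23% of the stretch of the path in which the bonds change. How far have the two forming bonds gone at that saddle point? At the transition state the two forming bonds stand, on average, at 20% of their change in bond order; under 40% counts as early and over 60% as late, so it is early; the per cent of the stretch measures something else, the place on the way.

For the energies, unless something else is named, barriers are counted from the complex of the two partners and given in electronic energy, in the gas phase, at B3LYP-D3(BJ)/def2-SVP. How high is that saddle point? The computed path has a barrier that comes to 14.4 kcal/mol in electronic energy above the complex of the two partners at B3LYP-D3(BJ)/def2-SVP in the gas phase. Beside it stands a barrier that comes to 19.6 kcal/mol in electronic energy above the complex of the two partners at ωB97M-V/def2-TZVP//B3LYP-D3(BJ)/def2-SVP in the gas phase.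

Take the two pairs of atoms, N3 with C9 and N5 with C6: how far apart do they stand near the crest of the profile? 26% into the stretch of the path in which the bonds change, the electronic energy at B3LYP-D3(BJ)/def2-SVP in the gas phase stands at 14.4 kcal/mol above the complex of the two partners; N5-C6 is 2.58 Å long (bond order 0.13), N3-C9 is 1.95 Å long (0.45).

Do the two bonds change together or one after the other? Along the path N3-C9 changes before N5-C6. Along the path the bonds change in one stage. At which place on the way does each reach the midpoint of its change? N3-C9 is half changed at 36% of the stretch of the path in which the bonds change, and N5-C6 is half changed at 70% of that stretch.

How do N5-C6 and N3-C9 stand towards the close of the stretch? 98% into the stretch of the path in which the bonds change, the electronic energy at B3LYP-D3(BJ)/def2-SVP in the gas phase stands at 41.2 kcal/mol below the complex of the two partners; N5-C6 is 1.51 Å long (bond order 1.07), N3-C9 is 1.37 Å long (1.28). The point at 98% of that stretch is not the path's end: its energy stands 21.8 kcal/mol above the minimum at the product end of the path. The step carries a reaction energy of -63.0 kcal/mol in electronic energy between the minima at the two ends of the path at B3LYP-D3(BJ)/def2-SVP in the gas phase.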